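`C[c:4]1nc[cH:6][n:3][n:8]1.C[C:2]#[C:7]C=O`

C4-C7 and C6-C2 have to be made, and C4-N8 and N3-C6 have to be broken, in `C[c:4]1nc[cH:6][n:3][n:8]1.C[C:2]#[C:7]C=O>>C[c:4]1nc[cH:6][c:2](C)[c:7]1C=O.[N:3]#[N:8]`. The step drawn here, read from left to right, is a Diels-Alder reaction of a triazine or pyridazine with an alkyne in which dinitrogen leaves in the same kinetic step. From the saddle point the path followed at this level leads down to the aromatic ring and dinitrogen and passes the bicyclic adduct's geometry without stopping at a minimum. One molecule on the left, `C[c:4]1nc[cH:6][n:3][n:8]1`, is a triazine, a six-membered ring of three carbons and three nitrogens. In it C4 carries a methyl group and is bonded to N8 and to a ring nitrogen that has no label. N8 is bonded to N3, and N3 is bonded to C6. C6 carries a hydrogen, and its other ring neighbour is a carbon with no label. The other molecule on the left, `C[C:2]#[C:7]C=O`, is a chain of four carbons. In that chain C2 carries a methyl group, C7 carries an aldehyde group, and C7-C2 is a triple bond. On the right stands the pyridine `C[c:2]1[cH:6]cn[c:4](C)[c:7]1C=O`, a six-membered ring of five carbons and one nitrogen, beside dinitrogen, `[N:3]#[N:8]`. In the pyridine C7 is bonded to C4 and C2, C2 is bonded to C6, and C7-C2 is a ring bond. N3 and N8 now stand outside the ring, and N8-N3 is the triple bond of dinitrogen. Only the level of the energy changes: the geometries are those of B3LYP-D3(BJ)/def2-SVP; all energies are electronic energies in the gas phase; by reaction energy is meant the difference between the separate, relaxed molecules of the two sides. From B3LYP-D3(BJ)/def2-SVP to B3LYP-D3(BJ)/def2-TZVP this step's reaction energy goes from -96.9 kcal/mol to -95.3 kcal/mol: the reaction energy shifts by +1.6 kcal/mol. For this class (156 counted steps), the median shift is +1.0 kcal/mol, with eight of ten between 0.0 kcal/mol and +1.7 kcal/mol; among those counted, this step lies inside that span. For a further step in this class, the class's rule gives its reaction energy at B3LYP-D3(BJ)/def2-TZVP as the one at B3LYP-D3(BJ)/def2-SVP plus 1.0 kcal/mol; the margin is 1.0 kcal/mol, that span's farthest reach from its median; that margin is on the change of level alone. This step by the rule: -96.9 kcal/mol plus 1.0 kcal/mol comes to -95.9 kcal/mol; the calculation at B3LYP-D3(BJ)/def2-TZVP has -95.3 kcal/mol, a gap of 0.6 kcal/mol, inside the margin.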